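Notes to self, starting with the groups at the reacting atoms. In `C/[N:2]=[N+:7](\C)[N-:5]C(=O)C(F)F` a methyl group sits on N2, another methyl group sits on N7, and a difluoroacetyl group sits on N5, attached through its carbonyl carbon. In `C[C:4]#[CH:8]` a methyl group sits on C4, and C8 carries one hydrogen. The product side is one molecule, `C[N:2]1[N:7](C)[N:5](C(=O)C(F)F)[C:4](C)=[CH:8]1`. The step drawn here, read from left to right, is a 1,3-dipolar cycloaddition of an azimine to an alkyne. The left-hand molecule is an open chain of three nitrogens: N2 is double-bonded to N7, and N7 is single-bonded to N5, with a formal plus charge on N7 and a formal minus charge on N5. The other reactant is a three-carbon alkyne, with C4 and C8 as the triple-bonded pair. On the product side there are two new bonds. N2-C8 forms, joining the methyl-bearing end of the chain to the carbon with the hydrogen. N5-C4 forms, joining the acylated nitrogen to the methyl-bearing carbon. N2-N7 drops to a single bond, and C8-C4 drops to a double bond. The product is a neutral five-membered ring of three nitrogens and two carbons, with formal charges on none of its atoms.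
A reaction energy is the difference between the separate, relaxed molecules of the two sides; electronic energies in the gas phase are used throughout; one set of geometries, optimised at B3LYP-D3(BJ)/def2-SVP, serves both levels. From M06-2X/def2-TZVP to ωB97M-V/def2-TZVP this step's reaction energy goes from -59.2 kcal/mol to -62.0 kcal/mol: a shift of -2.8 kcal/mol. Within the class, over 413 counted steps, the shift has its median at -2.8 kcal/mol; -3.7 kcal/mol to -1.8 kcal/mol holds eight of ten; among those counted, this step lies inside that span. With a further step of this class in hand, the class's rule gives its reaction energy at ωB97M-V/def2-TZVP as the one at M06-2X/def2-TZVP less 2.8 kcal/mol; the margin is 1.0 kcal/mol (how far the span above reaches from its median); such a margin covers the move from one level to the other and says nothing of the error left at the second. Worked on this step, -59.2 kcal/mol less 2.8 kcal/mol makes -62.0 kcal/mol: the value at ωB97M-V/def2-TZVP, to the tenth.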